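Which bonds have to be made and broken in this reaction, `C=CC[N+:5](=[CH2:1])[O-:2].FC(F)(F)[C:3]#[C:8]C(F)(F)F>>C=CC[N:5]1[CH2:1][C:3](C(F)(F)F)=[C:8](C(F)(F)F)[O:2]1`?

As drawn, from left to right, this step is a 1,3-dipolar cycloaddition of a nitrone to an alkyne.

Two bonds have to be made, C1-C3 and O2-C8, and none of the drawn bonds has to be broken outright. C1-N5 drops to a single bond, and the triple bond C3-C8 ends as a double bond.

Now take the two molecules in turn, so that you can find each atom in the structures. In the nitrone, N5 carries three substituents: the methylene carbon C1, joined to it by the double bond; the oxygen O2, joined to it by a single bond; and an allyl group. N5 bears the formal positive charge and O2 the formal negative charge. C1 has two hydrogens and no other substituent.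

The alkyne is symmetrical as drawn. C3 and C8 are joined by the triple bond, and each bears one trifluoromethyl group. Swapping the labels C3 and C8 therefore gives the same drawn product, so the two ways of pairing the ends of the nitrone with the ends of the alkyne are one and the same.

At the saddle point C1, C3, C8, O2 and N5 form a ring of five atoms.

What is new in the product is a five-membered ring that contains N5, C1, C3, C8 and O2 and carries no formal charge. The allyl group stays on N5, and its carbon-carbon double bond is drawn the same on both sides.

Counted from the complex of the two partners: electronic energies, gas phase, geometries from B3LYP-D3(BJ)/def2-SVP throughout. The two molecules first bind to a complex that lies 9.6 kcal/mol below them at B3LYP-D3(BJ)/def2-SVP; the saddle point lies above that complex and 3.8 kcal/mol below the separated molecules: hence the barriers here count from the complex. The depth of the complex is no sharp number here: in a double-zeta basis close partners borrow each other's basis functions, and that lowers both the complex and the transition state by a few kcal/mol against the separated molecules. +2.1 kcal/mol: by so much this step's barrier moves from B3LYP-D3(BJ)/def2-SVP, 5.8 kcal/mol, to ωB97M-V/def2-TZVP, 7.9 kcal/mol. That move has a median of +2.4 kcal/mol in its class (230 steps computed alike) and runs from +0.8 kcal/mol to +3.4 kcal/mol in eight of ten: this step lies inside that span. A next step of this class computed alike: its barrier at B3LYP-D3(BJ)/def2-SVP plus the class's median, give or take 1.6 kcal/mol, is what to expect at ωB97M-V/def2-TZVP: it held in eight of ten or more of these steps. On this step itself 5.8 kcal/mol with the median added gives 8.2 kcal/mol, 0.3 kcal/mol from the 7.9 kcal/mol at ωB97M-V/def2-TZVP: within that allowance; taken as it is, the barrier at B3LYP-D3(BJ)/def2-SVP misses that at ωB97M-V/def2-TZVP by 2.1 kcal/mol; this step is itself among the 230 steps counted.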